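How does this ring take up the alkene, and what does the passage cost?

Take the reaction as drawn: `O=c1o[cH:7][cH:8][cH:4][cH:2]1.CO/[CH:1]=[CH:9]\C>>CO[C@H:1]1[C@@H:2]2C(=O)O[C@@H:7]([CH:8]=[CH:4]2)[C@H:9]1C`. The ring on the left is drawn with six atoms, one of them oxygen, and it carries a carbonyl group. In that ring, C7 is bonded to the ring oxygen, and C2 is bonded to the carbonyl carbon. In the other partner, C1 carries the methoxy group and C9 carries the methyl group. C2-C1 and C7-C9 are the two new bonds. Reading from left to right, C4-C8 rises to a double bond, while C2-C4, C8-C7 and C1-C9 each drop to a single bond.

As drawn, from left to right, this step is a Diels-Alder reaction of a 2-pyrone with an alkene.

Let us hear how a forecaster argued from these drawings alone. The forecaster reasoned that C9 would be the nucleophilic end of the alkene, since the methoxy oxygen would push density there. The forecaster expected C7-C9 to change before C2-C1, since C1 should be the weaker nucleophile and C2 a poor electrophile toward it. The forecaster concluded that the path would run in one stage, on the mistaken premise that a zwitterion would have no stabilization beyond that oxygen; in fact its negative charge would be delocalized into the ring's carbonyl group. The forecaster reasoned that the ring would pay for giving up its conjugation, and that the match between the partners would lower the cost. The forecaster judged that the transition state would be central, with a barrier set by that balance.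

Now for the path itself, and two conventions come with it. What follows is electronic energy at B3LYP-D3(BJ)/def2-SVP in the gas phase wherever nothing else is named, with each barrier counted from the complex of the two partners. The bond orders are of Wiberg's kind, in the IAO basis.

Keep your eye on the atom pairs C7 with C9 and C2 with C1: 3% into the stretch of the path in which the bonds change, the electronic energy at B3LYP-D3(BJ)/def2-SVP in the gas phase stands at 9.6 kcal/mol above the complex of the two partners; C2-C1 is 2.90 Å long (bond order 0.04), C7-C9 is 2.51 Å long (0.08). As for the shape of the path, the blind forecast that the path would run in one stage holds: the path runs in one stage.

Where does the transition state lie on this stretch? The transition state comes at 39% of the stretch of the path in which the bonds change. The blind forecast that the transition state would be central does not hold: judged by how far the bond changes have come at the transition state, 39% on average (under 40% early, over 60% late), the transition state is early; the per cent of the stretch says where it lies on the way, which is another measure.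

Do the two new bonds change together or one after the other? C7-C9 is further along than C2-C1 at the transition state. C7-C9 reaches half of its change at 37% of the stretch of the path in which the bonds change, while C2-C1 reaches half of its change at 62% of that stretch. Turning to the sequence, the blind forecast that C7-C9 would change before C2-C1 along the path holds: along the path C2-C1 lags behind C7-C9.

How high is that saddle? The climb comes out as a 24.7 kcal/mol barrier in electronic energy above the complex of the two partners at ωB97M-V/def2-TZVP//B3LYP-D3(BJ)/def2-SVP in the gas phase. Beside it stands a 22.2 kcal/mol barrier in electronic energy above the complex of the two partners at B3LYP-D3(BJ)/def2-SVP in the gas phase. The blind forecast of 22.0 kcal/mol for the barrier in electronic energy above the complex of the two partners at B3LYP-D3(BJ)/def2-SVP in the gas phase was 0.2 kcal/mol too low, which counts as a hit.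

Now look at C2-C1 and C7-C9 once more: 100% into the stretch of the path in which the bonds change, the electronic energy at B3LYP-D3(BJ)/def2-SVP in the gas phase stands at 7.5 kcal/mol below the complex of the two partners; C2-C1 is 1.75 Å long (bond order 0.84), C7-C9 is 1.55 Å long (0.95). At 100% of that stretch the path is not yet at its end: the energy there lies 7.2 kcal/mol above the minimum at the product end of the path. The calculation gives a reaction energy in electronic energy between the minima at the two ends of the path at B3LYP-D3(BJ)/def2-SVP in the gas phase that comes to -14.7 kcal/mol. This step's reaction energy is better taken from ωB97M-V/def2-TZVP, which on the same geometries gives -21.8 kcal/mol.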